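How close can the structures alone bring you to the barrier and the transition state of this step?

Let us start with what the forecaster had: the two structures, the bonds that change, the level, the medium and the questions asked, and no number of the calculation. The step is drawn as `CC(=O)[C:6]([CH:9]=[CH2:7])=[CH2:8].N#Cc1cccc([CH:3]=[O:2])c1>>CC(=O)[C:6]1=[CH:9][CH2:7][O:2][C@@H:3](c2cccc(C#N)c2)[CH2:8]1`. The step drawn here, read from left to right, is a hetero-Diels-Alder reaction of a diene with a heterodienophile. Partner A is `[CH2:7]=[CH:9][C:6](=[CH2:8])C(C)=O`, which bears C6, C7, C8 and C9, and partner B is `N#Cc1cccc([CH:3]=[O:2])c1`, which bears O2 and C3.

Read the drawing atom by atom. C6 carries the acetyl group and the methylene end C8, and C9 links C6 to the second methylene end C7. The aldehyde carbon C3 stands on a benzene ring that bears a cyano group. Two bonds form, C8-C3 and C7-O2, and a six-membered ring closes. C3-O2, C8-C6 and C9-C7 each drop to a single bond, and C6-C9 rises to a double bond.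

Now the forecast. The forecaster reasoned that the acetyl group and the cyano group would leave both partners electron-poor. It reasoned that neither partner would offer its companion a strongly raised occupied orbital or a strongly lowered empty one. The forecaster judged the aldehyde double bond a poor participant in this kind of addition. It assumed that nothing would activate the oxygen, with no acid or metal present. The forecaster concluded that the thermal climb should be a hard one.

The forecaster expected C8-C3 to be the shorter forming bond at the transition state. It reasoned that C8 would be the more polarizable and nucleophilic end and that C3 would be an electrophilic carbon, but it was mistaken to call C8 the nucleophilic end, since the β carbon of an enone is electrophilic. C7-O2 should trail, since the oxygen would be a reluctant nucleophile toward an unactivated methylene end. The forecaster thought the addition would be only modestly exothermic, and it expected a central transition state.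

Now the calculation. The optimised transition state has C8-C3 measuring 2.12 Å at the transition state. The forecast of 2.08 Å for C8-C3 is 0.04 Å shorter than the calculated value and counts as a hit. On the carbon-oxygen side the structure has C7-O2 measuring 1.98 Å. The forecast of 2.32 Å for C7-O2 is 0.34 Å longer than the calculated value. The guess that C8-C3 would be the shorter forming bond does not hold. For scale, the closed ring has C8-C3 measuring 1.53 Å at the product end of the path and C7-O2 measuring 1.40 Å.

Lengths are one measure, and bond orders are another. Charges are IAO charges and bond orders are Wiberg bond orders in the IAO basis, at B3LYP-D3(BJ)/def2-SVP. How does the path run? The path runs in one stage, and along the path C8-C3 and C7-O2 change together. The bond order of C8-C3 at the transition state, 0.42, and that of C7-O2, 0.39, are about the same. Around these two, partner A shows a C6-C9 bond order of 1.38 at the transition state, a C8-C6 bond order of 1.39 and a C9-C7 bond order of 1.44. In partner B the carbonyl stands at a C3-O2 bond order of 1.43. C8-C3 has covered 43% of the way to its product bond order, and C7-O2 has covered 40% of the way to its product bond order. On average the two forming bonds stand at 42% of their change in bond order, with a synchronicity of 0.96 at the transition state. Where along the path does that place the saddle point? The blind forecast that the transition state would be central holds: this is a central transition state.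

What does it cost to reach that shape? The setting, unless another is named: enthalpy, ωB97M-V/def2-TZVP//B3LYP-D3(BJ)/def2-SVP, the gas phase, with a barrier measured from the separated molecules. The transition state computed for this step is the exo one. Distortion is the place to begin: the electronic distortion energy of partner A at B3LYP-D3(BJ)/def2-SVP in the gas phase, 24.4 kcal/mol, is larger than that of partner B, 11.4 kcal/mol. The 24.4 kcal/mol of electronic energy to distort partner A, the 11.4 kcal/mol of electronic energy to distort partner B and the electronic interaction energy of -18.4 kcal/mol between them add up to the barrier of 17.4 kcal/mol in electronic energy above the separated molecules at B3LYP-D3(BJ)/def2-SVP in the gas phase. The balance of the whole step is a -27.3 kcal/mol reaction energy at ωB97M-V/def2-TZVP//B3LYP-D3(BJ)/def2-SVP in the gas phase, in enthalpy, between the separate, relaxed molecules of the two sides. The climb itself comes out as a barrier of 23.6 kcal/mol at ωB97M-V/def2-TZVP//B3LYP-D3(BJ)/def2-SVP in the gas phase, in enthalpy, above the separated molecules. The blind forecast of 27.5 kcal/mol for the barrier in enthalpy above the separated molecules at ωB97M-V/def2-TZVP//B3LYP-D3(BJ)/def2-SVP in the gas phase lies 3.9 kcal/mol over the calculated value.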